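As drawn, `COC[N:5]=[N+:7]=[N-:3].CC(=O)c1ccc([C:9]#[CH:2])cc1>>COC[n:5]1[n:7][n:3][c:9](-c2ccc(C(C)=O)cc2)[cH:2]1` brings two molecules together. In the azide, a methoxymethyl group sits on N5, which places the ether oxygen two bonds away from that nitrogen. The chain runs N5, N7, N3: N7 carries the formal positive charge, N3 carries the formal negative charge, and N3 has no substituent. In the alkyne, C2 is the terminal carbon and bears the hydrogen, while C9 carries a benzene ring with an acetyl group in the para position. On the product side, N5-C2 forms and N3-C9 forms, so the drawn product holds a five-membered ring made of N5, N7, N3, C9 and C2. The methoxymethyl group remains on N5, the hydrogen on C2 and the aryl ring on C9, and the product is drawn with no formal charges.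

The step drawn here, read from left to right, is a 1,3-dipolar cycloaddition of an azide to an alkyne.

Three matters stand open. How high is the saddle point between the separated molecules and the product? How strongly does that height depend on the method of evaluating the energy at fixed geometries, and on a surrounding continuum? And where does the step end in energy?

The height comes up for discussion here. Unless the sentence names something else, read every energy as electronic energy at ωB97M-V/def2-TZVP on geometries from B3LYP-D3(BJ)/def2-SVP in the gas phase and every barrier as measured from the separated molecules. The step has a 19.9 kcal/mol barrier at ωB97M-V/def2-TZVP//B3LYP-D3(BJ)/def2-SVP in the gas phase, in electronic energy, above the separated molecules. The same saddle point carries other numbers as well.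

With the structures held fixed, what happens when only the method of evaluation changes? The barrier in electronic energy above the separated molecules in the gas phase, always with the saddle point and the minima on both sides as optimised at B3LYP-D3(BJ)/def2-SVP, comes to 14.3 kcal/mol at B3LYP-D3(BJ)/def2-SVP, 19.7 kcal/mol at M06-2X/6-311+G(d,p), 17.3 kcal/mol at PBE0-D3(BJ)/def2-TZVP, 19.8 kcal/mol at ωB97X-D/6-311+G(d,p) and 19.9 kcal/mol at ωB97M-V/def2-TZVP. Three of these values can also be set against the value from the level of the geometries themselves. For the first comparison, going from B3LYP-D3(BJ)/def2-SVP to M06-2X/6-311+G(d,p)//B3LYP-D3(BJ)/def2-SVP, in electronic energy in the gas phase, raises the barrier, counted from the separated molecules, by 5.4 kcal/mol. For the second, going from B3LYP-D3(BJ)/def2-SVP to PBE0-D3(BJ)/def2-TZVP//B3LYP-D3(BJ)/def2-SVP, in electronic energy in the gas phase, raises the barrier, counted from the separated molecules, by 3.0 kcal/mol. For the third, going from B3LYP-D3(BJ)/def2-SVP to ωB97X-D/6-311+G(d,p)//B3LYP-D3(BJ)/def2-SVP, in electronic energy in the gas phase, raises the barrier, counted from the separated molecules, by 5.5 kcal/mol.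

What then does a continuum do to the height? First, the barrier, counted from the separated molecules, rises by 1.1 kcal/mol on the way from the gas phase into a conductor-like polarizable continuum model of acetonitrile, at B3LYP-D3(BJ)/def2-SVP, in electronic energy. Second, the barrier, counted from the separated molecules, moves by 0.1 kcal/mol on the way from the gas phase into the SMD (solvation model based on density) continuum model of acetonitrile, at B3LYP-D3(BJ)/def2-SVP, in electronic energy: the two values count as about the same. Third, the barrier, counted from the separated molecules, moves by 0.8 kcal/mol on the way from the gas phase into a conductor-like polarizable continuum model of toluene, at B3LYP-D3(BJ)/def2-SVP, in electronic energy: the two values count as about the same. Fourth, the barrier, counted from the separated molecules, moves by 0.4 kcal/mol on the way from the gas phase into the SMD (solvation model based on density) continuum model of toluene, at B3LYP-D3(BJ)/def2-SVP, in electronic energy: the two values count as about the same.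

Where does the step lead? The step has a -69.6 kcal/mol reaction energy at ωB97M-V/def2-TZVP//B3LYP-D3(BJ)/def2-SVP in the gas phase, in electronic energy, between the minima at the two ends of the path. The path shows a -68.2 kcal/mol reaction energy at B3LYP-D3(BJ)/def2-SVP in the gas phase, in electronic energy, between the minima at the two ends of the path.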